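Two bonds have to break in `COB(OC)[C@@H]1C[C@@H:3]2[N:6]=[N:2][C@@:7]1(C)[N:8]=[N:9]2>>COB(OC)[C@@H]1C[CH:3]=[N:6][N:2]=[C:7]1C.[N:9]#[N:8]`, C7-N8 and N9-C3, and no two separate atoms have to be joined. N8 and N9 leave as dinitrogen, and N8-N9 ends as its triple bond. The molecule that gives them up holds two carbons, C3 and C7, connected to each other along three paths. One path runs through N6 and N2, which share a double bond. Another runs through N8 and N9, which share a double bond as well. The third runs through two carbons: a methylene group next to C3 and, next to C7, a ring carbon carrying one hydrogen and a boron atom with two methoxy groups. C3 itself bears a hydrogen, and C7 bears a methyl group. The larger product is a six-membered ring holding two neighbouring nitrogens and four carbons. In that ring, C3-N6 rises to a double bond, C7-N2 rises to a double bond, and N6-N2 drops to a single bond. We have computed 49 reactions of this reaction's class ourselves and counted them into a card (a summary in numbers, counted over reactions of one class); as drawn, each of them is a retro-Diels-Alder loss of dinitrogen from the bridged adduct of an azine and an alkene or allene; all of them start from the adduct of 3-methyl-1,2,4,5-tetrazine, pyridazine or a 1,2,4-triazine, and a monosubstituted alkene, an (E)-1,2-disubstituted alkene, a 1,1-disubstituted or trisubstituted alkene, or a cyclopropene; each holds 14 to 17 non-hydrogen atoms in all. Electronic energies throughout, at ωB97M-V/def2-TZVP//B3LYP-D3(BJ)/def2-SVP in the gas phase; barriers are measured from the minimum at the reactant end of the path. 11.2 kcal/mol is the card's median barrier, and 9.3 kcal/mol to 12.3 kcal/mol holds eight of ten of its barriers. The card's test on itself: each member is left out in turn and given the median of the others; the mean absolute error is 1.3 kcal/mol, and 88% of the estimates lie within two kcal/mol. For this reaction, left out of the count, the card says 10.9 kcal/mol. The calculation on this reaction itself puts the barrier at 11.5 kcal/mol. This reaction's barrier falls inside the span of eight of ten of the card's barriers. The estimate missed by 0.6 kcal/mol, too low; that is smaller than the card's mean error of 1.3 kcal/mol. Of the two breaking bonds the card counts, in each reaction, the shorter and the longer; at the saddle point, eight of ten of the card's reactions show the shorter breaking bond (N9-C3 here) at 1.77 Å to 1.82 Å; estimate 1.80 Å, calculation 1.77 Å; eight of ten of the card's reactions show the longer breaking bond (C7-N8 here) at 1.81 Å to 1.86 Å; estimate 1.83 Å, calculation 1.83 Å.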